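Student: What does it take to carry out the step `FC(F)(F)[C:9](=[S:5])[O:1][c:3]1ccccc1>>FC(F)(F)[C:9]([S:5][c:3]1ccccc1)=[O:1]`?

Tutor: Where does C3 stand between O1 and S5 at the top of the path? Let us read the drawing and work toward that point. The step drawn here, read from left to right, is a 1,3 shift of an aryl group from oxygen to sulfur in O-aryl thiono compounds.

On the left, C9 carries the trifluoromethyl group, a double bond to S5 and a single bond to O1, and O1 carries the phenyl ring through C3. On the right, the ring sits on S5 through C3, and the trifluoromethyl group is still on C9. One bond forms, C3-S5, and one breaks, C3-O1. In the same step, O1-C9 rises to a double bond and C9-S5 drops to a single bond.

That leaves several open questions. How long are the two bonds at C3 at the saddle point? How far has each come? What happens at the two atoms that trade places around C9? How high is the pass, and where does the path end?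

Start with the geometry. The optimised saddle point has lengths of 2.36 Å for C3-S5 and 1.92 Å for C3-O1 at the transition state. For scale, the reactant end has a C3-O1 distance of 1.40 Å at the reactant end of the path, and the other end of the path has a C3-S5 distance of 1.79 Å at the product end of the path.

Now the bonding, for which the charges are IAO charges and the bond orders are of Wiberg's kind, in the IAO basis, at B3LYP-D3(BJ)/def2-SVP. The saddle point carries a C3-S5 bond order of 0.50 at the transition state and a C3-O1 bond order of 0.39. Measured against the two ends of the path, C3-S5 stands at 49% of its change in bond order, and C3-O1 stands at 58% of its change in bond order. Around C9, the same structure has an O1-C9 bond order of 1.51 and a C9-S5 bond order of 1.42.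

Where does that place the structure between reactant and product? The saddle point is central, and along the path the bonds change in one stage.

What about the charge on the two atoms that C3 moves between? For oxygen, the calculation pairs a charge of -0.26 e on O1 at the reactant end of the path with a charge of -0.34 e on O1 at the transition state. For sulfur, it pairs a charge of -0.05 e on S5 at the reactant end of the path with a charge of 0.00 e on S5 at the transition state.

We can now ask about the height of the pass. In what comes next, energies are given in electronic energy at ωB97M-V/def2-TZVP//B3LYP-D3(BJ)/def2-SVP in the gas phase and a barrier is counted from the minimum at the reactant end of the path, unless something else is named. The calculation arrives at a barrier that comes to 46.3 kcal/mol above the minimum at the reactant end of the path, in electronic energy at ωB97M-V/def2-TZVP//B3LYP-D3(BJ)/def2-SVP in the gas phase.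

Does a surrounding continuum change the picture? Here going from the gas phase to the SMD (solvation model based on density) continuum model of acetonitrile at B3LYP-D3(BJ)/def2-SVP, in electronic energy, moves the barrier, counted from the reactant at its lowest located minimum, by 0.3 kcal/mol: the two values count as about the same.

And where does the step end? The path finishes with a reaction energy of -11.4 kcal/mol between the minima at the two ends of the path, in electronic energy at ωB97M-V/def2-TZVP//B3LYP-D3(BJ)/def2-SVP in the gas phase.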